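The bonds to make and break come straight from the drawing: `COC(=O)[N-:6]/[N+:7](C)=[N:4]/C.N#CC[CH:3]=[CH2:9]>>COC(=O)[N:6]1[N:7](C)[N:4](C)[CH2:9][C@@H:3]1CC#N`. As drawn, from left to right, this step is a 1,3-dipolar cycloaddition of an azimine to an alkene. Two bonds form, N4-C9 and N6-C3. The double bond C9-C3 drops to a single bond, and the double bond N4-N7 drops to a single bond. No atom leaves its partner anywhere in the drawing. On the left stand two separate molecules. The azimine is an open chain of three nitrogens, N6, N7 and N4. N6, at one end, carries the formal negative charge and a methoxycarbonyl group. N7, in the middle, carries the formal positive charge and a methyl group. N4, at the other end, carries a methyl group. The alkene is allyl cyanide: C9 is its methylene end, and C3 holds one hydrogen and the cyanomethyl group. On the right stands a single molecule with no formal charges, a saturated five-membered ring that runs N6, N7, N4, C9, C3 and back to N6. The nitrogen with the methoxycarbonyl group is now attached to the carbon with the cyanomethyl group, and the methyl-bearing N4 to the methylene end. C3 is drawn as a stereocentre. Each reaction energy is taken between the separate, relaxed molecules of the two sides; the two levels differ in how the energy is computed, not in the structures: the geometries are those of B3LYP-D3(BJ)/def2-SVP; all energies are electronic energies in the gas phase. At B3LYP-D3(BJ)/def2-SVP this step's reaction energy is -47.9 kcal/mol; at B3LYP-D3(BJ)/def2-TZVP it is -37.6 kcal/mol, a shift of +10.3 kcal/mol. In this class, with 232 steps counted, the median shift is +10.0 kcal/mol, with eight of ten between +8.5 kcal/mol and +11.5 kcal/mol; this step, one of those counted, lies inside that span. Given a further step of the class, its reaction energy at B3LYP-D3(BJ)/def2-SVP plus 10.0 kcal/mol stands for the one at B3LYP-D3(BJ)/def2-TZVP, give or take 1.5 kcal/mol, as far as that span reaches from the median; it is the shift's spread that the margin measures: how near either level comes to the true value is another matter. Worked on this step, -47.9 kcal/mol plus 10.0 kcal/mol makes -37.9 kcal/mol, where B3LYP-D3(BJ)/def2-TZVP gives -37.6 kcal/mol; the two values lie 0.3 kcal/mol apart, inside the margin.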